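Notes for later on this one. Bonds to make, reading `Cc1ccc([N:1]=[N+:9]=[N-:8])cc1.O=[N+]([O-])[CH:2]=[CH2:5]>>Cc1ccc([N:1]2[N:9]=[N:8][C@@H:2]([N+](=O)[O-])[CH2:5]2)cc1`: N1-C5 and N8-C2. C5-C2 and N1-N9 each drop to a single bond as well.

As drawn, from left to right, this step is a 1,3-dipolar cycloaddition of an azide to an alkene.

Who is who, straight from the structures. In `Cc1ccc([N:1]=[N+:9]=[N-:8])cc1` the chain of three nitrogens runs N1, N9, N8: N1 carries the benzene ring with its para methyl group, N9 is the middle atom with the formal plus charge, and N8 is the terminal atom with the formal minus charge. In `[CH2:5]=[CH:2][N+](=O)[O-]` the double bond joins C2 and C5: C2 carries the nitro group, and C5 is the methylene end. The new bonds use the two ends of the nitrogen chain and the two ends of the double bond, and N9 gets no new bond. Reading `Cc1ccc([N:1]2[CH2:5][C@H:2]([N+](=O)[O-])[N:8]=[N:9]2)cc1`, N1 is joined to C5 and N8 to C2, so the nitro group stands on the carbon bonded to N8. There C2 holds one hydrogen, the nitro group, N8 and C5. The product as drawn has a five-membered ring of three nitrogens and two carbons, and its only formal charges are those of the nitro group.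

Conventions, written down once for these notes. The setting, unless another is named: electronic energy, B3LYP-D3(BJ)/def2-SVP, the gas phase, with a barrier measured from the complex of the two partners. The bond orders are of Wiberg's kind, in the IAO basis.

Now the walk from the reactant end. The atoms to watch throughout are the two pairs, N1 with C5 and N8 with C2. The point at 4% of the stretch of the path in which the bonds change has an electronic energy at B3LYP-D3(BJ)/def2-SVP in the gas phase of 6.8 kcal/mol above the complex of the two partners, with 2.45 Å for N1-C5 (bond order 0.08), 2.64 Å for N8-C2 (0.05).

Where along that stretch does the transition state lie? The transition state comes at 46% of the stretch of the path in which the bonds change.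

How high is the barrier to it? The climb comes out as a 16.6 kcal/mol barrier above the complex of the two partners, in electronic energy at B3LYP-D3(BJ)/def2-SVP in the gas phase. Beside it stands a 19.4 kcal/mol barrier above the complex of the two partners, in electronic energy at ωB97M-V/def2-TZVP//B3LYP-D3(BJ)/def2-SVP in the gas phase.

How far have the bond changes come at the transition state? Judged by how far the bond changes have come at the transition state, 37% on average (under 40% early, over 60% late), the transition state is early; the per cent of the stretch says where it lies on the way, which is another measure. The path runs in one stage.

Same two pairs again, N1 with C5 and N8 with C2, now on the product side of the saddle point. The point at 74% of the stretch of the path in which the bonds change has an electronic energy at B3LYP-D3(BJ)/def2-SVP in the gas phase of 5.3 kcal/mol above the complex of the two partners, with 1.68 Å for N1-C5 (bond order 0.79), 1.92 Å for N8-C2 (0.66).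

The point at 74% of that stretch is not the path's end: its energy stands 25.6 kcal/mol above the minimum at the product end of the path. The step has a reaction energy of -20.3 kcal/mol between the minima at the two ends of the path, in electronic energy at B3LYP-D3(BJ)/def2-SVP in the gas phase.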